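Start with what the drawing shows. In `CC(C)C(=O)[N:4]=[O:9]` the nitrogen N4 carries a double bond to O9 and sits directly on a carbonyl carbon, which in turn bears an isopropyl group. The partner is methanol, `C[OH:6]`, with a methyl group on O6 and the hydrogen H6 on the same oxygen. The product `CC(C)C(=O)[N:4]([OH:9])[O:6]C` has both a methoxy group and a hydroxyl group on N4. To get there, N4-O6 forms, O9-H6 forms and O6-H6 breaks, while N4-O9 drops to a single bond. The four atoms N4, O9, H6 and O6 make up a ring of four at the transition state.

A forecaster who saw only these structures reasoned as follows. The forecaster thought that the neighbouring carbonyl would pull electron density away from N4 and make attack by O6 easy. It reasoned that the small ring keeps O9, H6 and O6 from lying in a line, so the hydrogen shift should cost energy. The forecaster judged that H6 would turn acidic once O6 had begun to bond, and it expected the barrier to stay within limits on that account. The forecaster argued that the breaking of the old bond to H6 and the making of the new one belong to one and the same shift, so the two should change together. The transition state was expected to be central, with the hydrogen roughly midway between its two oxygens. The path should run in a single stage, with no resting place on the way.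

Now the walk along the path, with two conventions stated beforehand. On the energies, what follows is electronic energy at B3LYP-D3(BJ)/def2-SVP in the gas phase wherever nothing else is named, with each barrier counted from the complex of the two partners. On the bonding measures, the charges are IAO charges and the bond orders are of Wiberg's kind, in the IAO basis.

At the reactant end the thing to look at is how close O6 stands to N4 and where H6 sits between its two oxygens: 1% into the stretch of the path in which the bonds change, the electronic energy at B3LYP-D3(BJ)/def2-SVP in the gas phase stands at 16.4 kcal/mol above the complex of the two partners; N4-O6 is 2.05 Å long (bond order 0.18), O9-H6 is 2.15 Å long (0.02), O6-H6 is 0.97 Å long (0.84).

Further on, the same three distances are worth reading again, with an eye on O6 and N4 and on whether H6 still belongs to methanol: 50% into that stretch the energy stands at 37.6 kcal/mol; N4-O6 is 1.70 Å long (bond order 0.50), O9-H6 is 1.62 Å long (0.12), O6-H6 is 0.99 Å long (0.72).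

Where does the top of the hill lie? For the summit the calculation gives the transition state comes at 62% of the stretch of the path in which the bonds change. On its position, the blind forecast that the transition state would be central holds: judged by how far the bond changes have come, the transition state is central. The bonds to H6 can be compared at that place: O9-H6 and O6-H6 are about equally far along at the transition state. On the sequence, the blind forecast that the two bonds would change together along the path is left without a verdict here. On the shape of the path, the forecast that the path would run in one stage holds: along the path the bonds change in one stage.

How high is the hill? The calculation gives a barrier of 44.3 kcal/mol in electronic energy above the complex of the two partners at B3LYP-D3(BJ)/def2-SVP in the gas phase. With the second functional on the same geometries it gives a barrier of 45.7 kcal/mol in electronic energy above the complex of the two partners at ωB97M-V/def2-TZVP//B3LYP-D3(BJ)/def2-SVP in the gas phase. On the height, the blind forecast of 24.0 kcal/mol for the barrier in electronic energy above the complex of the two partners at B3LYP-D3(BJ)/def2-SVP in the gas phase came out 20.3 kcal/mol too low.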